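`FC(F)(F)[C:9]#[N+:6][O-:8].c1csc([CH:7]=[O:4])c1`

Start with the ring of five atoms in which the bonds change: C9, N6, O8, C7 and O4. Here is the reaction as drawn, with those atoms labelled: `FC(F)(F)[C:9]#[N+:6][O-:8].c1csc([CH:7]=[O:4])c1>>FC(F)(F)[C:9]1=[N:6][O:8][C@@H:7](c2cccs2)[O:4]1`. The step drawn here, read from left to right, is a 1,3-dipolar cycloaddition of a nitrile oxide to a carbonyl group.

On the left you see the nitrile oxide `[O-:8][N+:6]#[C:9]C(F)(F)F`. C9 carries the trifluoromethyl group and is triple-bonded to N6, and N6 is bonded to O8. Check the formal charges: plus on N6, minus on O8. Its partner is the carbonyl compound `[O:4]=[CH:7]c1cccs1`. There C7 carries one hydrogen and the thiophene ring, and it is double-bonded to O4.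

Now read the right-hand side, `FC(F)(F)[C:9]1=[N:6][O:8][C@@H:7](c2cccs2)[O:4]1`. Walk round the new ring: C9 is double-bonded to N6, N6 is bonded to O8, O8 to C7, C7 to O4, and O4 back to C9. So two bonds form, C9-O4 and O8-C7. O4-C7 drops to a single bond. The formal charges are gone, the trifluoromethyl group stays on C9, and the thiophene ring stays on C7. You can read all of that off the drawing. What the drawing leaves open is the path, and for that you need the calculation.

For everything from here on, energies are given in electronic energy at B3LYP-D3(BJ)/def2-SVP in the gas phase and a barrier is counted from the complex of the two partners, unless something else is named. Also, the bond orders are of Wiberg's kind, in the IAO basis.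

Keep your eye on O4 and O8 as you go along the path: the point at 24% of the stretch of the path in which the bonds change has an electronic energy at B3LYP-D3(BJ)/def2-SVP in the gas phase of 16.7 kcal/mol above the complex of the two partners, with 1.97 Å for C9-O4 (bond order 0.24), 2.47 Å for O8-C7 (0.14). Where does the transition state lie? The transition state comes at 33% of the stretch of the path in which the bonds change. In the calculation, that point has a barrier of 17.9 kcal/mol in electronic energy above the complex of the two partners at B3LYP-D3(BJ)/def2-SVP in the gas phase. Beside it stands a barrier of 19.3 kcal/mol in electronic energy above the complex of the two partners at ωB97M-V/def2-TZVP//B3LYP-D3(BJ)/def2-SVP in the gas phase. And is this transition state early or late? Early or late is judged here by the bond orders: on average the two forming bonds have come 29% of their way at the transition state (early under 40%, late over 60%), which makes it early; the place on the way, in per cent of the stretch, is a second measure.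

Do C9-O4 and O8-C7 change together, or one after the other? Along the path C9-O4 changes before O8-C7. In figures, C9-O4 has made half of its change by 40% of the stretch of the path in which the bonds change, and O8-C7 has made half of its change by 64% of that stretch. The path runs in one stage.

Now look at O8 and C7 once more, and at O4 and C9 with them: the point at 74% of the stretch of the path in which the bonds change has an electronic energy at B3LYP-D3(BJ)/def2-SVP in the gas phase of 1.9 kcal/mol below the complex of the two partners, with 1.41 Å for C9-O4 (bond order 0.93), 1.96 Å for O8-C7 (0.56). The path goes on beyond the point at 74% of that stretch: the energy there is still 19.2 kcal/mol above the minimum at the product end of the path. The calculation finds a reaction energy that comes to -21.1 kcal/mol in electronic energy between the minima at the two ends of the path at B3LYP-D3(BJ)/def2-SVP in the gas phase. This step's reaction energy is better taken from ωB97M-V/def2-TZVP, which on the same geometries gives -33.1 kcal/mol.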